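`[CH:7]#[N+:5][CH2-:8].COC[C:3]#[CH:9]`

I start with what is drawn. A group sits on C3. The reaction of the methoxymethyl member is `[CH:7]#[N+:5][CH2-:8].COC[C:3]#[CH:9]>>COC[C:3]1=[CH:9][CH2:8][N:5]=[CH:7]1`. The first partner, `[CH:7]#[N+:5][CH2-:8]`, has C7 and C8 joined to N5. N5 carries a formal plus charge, C8 a formal minus charge, and C7 bears one hydrogen. The second partner, `COC[C:3]#[CH:9]`, is a terminal alkyne. C9 bears a hydrogen and C3 bears the group. Two bonds form: C7-C3 and C8-C9. The product `COCC1=CCN=C1` has a five-membered ring.

Now the change. The tert-butyl member uses `[CH:9]#[C:3]C(C)(C)C` as its alkyne. The methoxymethyl group puts a methylene on C3, with an ether oxygen one atom out. The tert-butyl group puts a carbon with three methyls on C3. So the change stands directly on an atom that receives a new bond. Everything else in the two drawings is identical.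

What would one expect from this? The forecaster pictured the dipole as electron-rich. It expected the barrier to fall with a poorer alkyne and to rise with a richer one. The forecaster reasoned that the three methyls would press against the incoming dipole. It argued that alkyl donation would raise the accepting orbital of the alkyne. The slender methoxymethyl group should turn its oxygen out of the way, and that oxygen should pull electron density through the methylene. The forecaster concluded that the methoxymethyl member would have the lower barrier. It reasoned that the bond to C3 would be one of two forming bonds and that the gap should stand clearly beyond the noise.

The level is ωB97M-V/def2-TZVP//B3LYP-D3(BJ)/def2-SVP in the gas phase, the energies are given in electronic energy and a barrier is counted from the separated molecules, unless something else is named. The blind forecast that the methoxymethyl member would have the lower barrier holds: the barrier in electronic energy above the separated molecules at ωB97M-V/def2-TZVP//B3LYP-D3(BJ)/def2-SVP in the gas phase for the methoxymethyl member, 6.9 kcal/mol, is lower than that for the tert-butyl member, 9.4 kcal/mol. Now the size of the gap. The blind forecast of 2.0 kcal/mol for the gap by which the methoxymethyl member would lie below the other, both barriers taken in electronic energy above the separated molecules at ωB97M-V/def2-TZVP//B3LYP-D3(BJ)/def2-SVP in the gas phase, came out 0.5 kcal/mol too small, which counts as a hit. I carry one gap forward: the barrier in electronic energy above the separated molecules at ωB97M-V/def2-TZVP//B3LYP-D3(BJ)/def2-SVP in the gas phase of the tert-butyl member lies 2.5 kcal/mol above that of the methoxymethyl member.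

Next I go to the transition states. I ask about C7-C3, the bond that ends on the carbon with the group, and then about C8-C9. I also want the charges on the four reacting carbons. Charges are IAO charges and bond orders are Wiberg bond orders in the IAO basis, at B3LYP-D3(BJ)/def2-SVP. The two members are about the same in the share of its change in bond order that C7-C3 has made, the share of its change in bond order that C8-C9 has made, the charge on C7, the charge on C8, the charge on C3 and the charge on C9, all at the transition state. And where on the path does each saddle point stand? The transition state is early in both members.

Where does each step end? The reaction energy in electronic energy between the separate, relaxed molecules of the two sides at ωB97M-V/def2-TZVP//B3LYP-D3(BJ)/def2-SVP in the gas phase for the tert-butyl member, -94.7 kcal/mol, is higher than that for the methoxymethyl member, -96.3 kcal/mol.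

One more look at the two barriers. The barrier in electronic energy above the separated molecules at B3LYP-D3(BJ)/def2-SVP in the gas phase for the methoxymethyl member, 4.7 kcal/mol, is lower than that for the tert-butyl member, 7.2 kcal/mol.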